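How far along its path does the saddle point of the step `COC[C@]1(C)C[C@:5]2(C)[N:2]=[N:4][C@H:6]1[N:1]=[N:9]2>>COC[C@]1(C)C[C:5](C)=[N:2][N:4]=[CH:6]1.[N:1]#[N:9]` lie, and where does that place it among the steps of its class? Two bonds have to break, C5-N9 and N1-C6. The other changes lie between atoms that are already joined: N9-N1 rises to a triple bond, C5-N2 rises to a double bond, C6-N4 rises to a double bond, and N4-N2 drops to a single bond. The step drawn here, read from left to right, is a retro-Diels-Alder loss of dinitrogen from the bicyclic adduct of an azine and an alkene.

The reactant `COC[C@]1(C)C[C@:5]2(C)[N:2]=[N:4][C@H:6]1[N:1]=[N:9]2` is a bicycle with C5 and C6 as its bridgeheads, and three bridges of two atoms each join them. One bridge is the doubly bonded nitrogen pair N2 and N4, with N2 on C5 and N4 on C6. The second is the doubly bonded nitrogen pair N9 and N1, with N9 on C5 and N1 on C6. The third is a carbon bridge made of a methylene group on C5 and a quaternary carbon on C6.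

The two bridgeheads carry different substituents. C5 bears a methyl group, and C6 bears a hydrogen. The neighbouring quaternary carbon on C6 bears a methyl group and a methoxymethyl group, while the neighbour on C5 is the plain methylene group. C5-N9 thus ends on a carbon with a methyl group, and N1-C6 ends on a carbon with a hydrogen.

The nitrogen pair N9 and N1 leaves as dinitrogen, `N#N`. The other product, `COC[C@@]1(C)[CH:6]=[N:4][N:2]=[C:5](C)C1`, has a single six-membered ring. That ring runs through C5, N2, N4, C6, the quaternary carbon and the methylene carbon. In it, C5 keeps its methyl group and is doubly bonded to N2, C6 keeps its hydrogen and is doubly bonded to N4, and N2 and N4 are joined by a single bond. C5 and C6 are stereocentres in the reactant as drawn and are trigonal in this product. The quaternary carbon remains a stereocentre, and its methyl and methoxymethyl groups stay in place, with every bond of the ether unchanged.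

Energies are electronic, at B3LYP-D3(BJ)/def2-SVP in the gas phase, counted from the minimum at the reactant end of the path; how far a bond has come means the share made of its change in Wiberg bond order between the path's two ends. The barrier comes to 9.5 kcal/mol, the reaction energy to -35.7 kcal/mol. The saddle point in numbers: C5-N9 1.84 Å (bond order 0.53) and N1-C6 1.79 Å (bond order 0.59). 42%: so far, on the mean, the two breaking bonds have come at the saddle point; over 376 steps of the class, computed alike, the median is 39%, and the middle eight tenths run from 36% to 42%: this step lies at the upper edge of that span, within a point of its end. Of these steps the half with a reaction energy of -35.3 kcal/mol or under has its saddle points at a median of 38%, the other half at 39%: within a point of each other: in this class the two halves do not part; this step is of the more downhill half. Beside two other classes computed alike, from the most downhill on, each with its median reaction energy and the median of how far the bonds have come at its saddle points: this step's own class, 376 steps: -35.3 kcal/mol, 39%; 227 steps of the kind a 1,3-dipolar cycloaddition of an azimine to an alkene: -29.2 kcal/mol, 38%; 81 steps of the kind a 1,5-electrocyclisation of a vinyldiazo compound to a 3H-pyrazole: -4.2 kcal/mol, 41%. Eight of ten or more of the steps of this step's class keep within 3 points of its median; allow for as much on a next step of the class. At the more reliable ωB97M-V/def2-TZVP the median reaction energy for the 1,5-electrocyclisation of a vinyldiazo compound to a 3H-pyrazole would be about -11 kcal/mol in place of -4.2 kcal/mol.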